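Bonds to break in `C[C@H:1]1[N:3]=[N:8][CH2:4][CH:9]=[C:5]1F>>C/[CH:1]=[C:5](\F)[CH:9]=[CH2:4].[N:3]#[N:8]`: C1-N3 and C4-N8; nothing is made between atoms that start out unbonded. The step drawn here, read from left to right, is a retro-Diels-Alder loss of dinitrogen from a 3,6-dihydropyridazine to a diene. The reactant is a single six-membered ring, running C1, N3, N8, C4, C9, C5 and back to C1, with a nitrogen-nitrogen double bond and a carbon-carbon double bond between C9 and C5. C1 is a stereocentre carrying a methyl group and one hydrogen; C4 is a methylene carbon; C5 carries the fluorine; C9 has one hydrogen. Dinitrogen leaves as one molecule, with N8-N3 rising to a triple bond. Along the carbon chain, C1-C5 rises to a double bond, C9-C4 rises to a double bond, and C5-C9 drops to a single bond. The diene is open-chain and drawn with the methyl group and the fluorine on the same side of C1-C5. Every barrier is taken from the reactant at its lowest located minimum; the barriers told here are electronic energies, all at B3LYP-D3(BJ)/def2-SVP; no structure was relaxed in a solvent model: each such model acts on the gas-phase geometries as they are. The barrier of this step is 8.1 kcal/mol in the gas phase, 9.0 kcal/mol in a conductor-like polarizable continuum model of toluene, a shift of +0.9 kcal/mol with the change of medium. Taking the 345 counted steps of the class together, the shift of the barrier has +1.0 kcal/mol as its median and +0.5 kcal/mol to +1.2 kcal/mol as the span of eight in ten; this step is one of the counted; it lies within that span. For a further step that belongs to this class, the barrier in the conductor-like model of toluene is estimated as the one in the gas phase plus 1.0 kcal/mol, plus or minus 0.5 kcal/mol (so far does the span reach from its median); the margin speaks of the shift alone and leaves open whether the continuum model is right. With this step's own numbers the rule reads 8.1 kcal/mol plus 1.0 kcal/mol, or 9.1 kcal/mol; computed in the conductor-like model of toluene, the barrier is 9.0 kcal/mol, and that leaves 0.1 kcal/mol, inside the margin; without the 1.0 kcal/mol of the rule the gap is 0.9 kcal/mol.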